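What the forecaster could see: the structures, the bonds that change, the level, the medium and what was asked. What it could not see: any number of the calculation. The step as drawn is `CN(C)C(=O)[C:1]1=[CH:2][CH2:9][O:6][S@:3](=O)[CH2:5]1>>CN(C)C(=O)[C:1]([CH:2]=[CH2:9])=[CH2:5].O=[S:3]=[O:6]`.

Reading the left side first. The ring of six atoms runs C1, C2, C9, O6, S3, C5 and back to C1. C1 carries the dimethylamide group, S3 carries a second oxygen outside the ring, and C1-C2 is drawn double. Going to the right side, C5-S3 breaks and C9-O6 breaks, so two bonds go. C1-C2 drops to a single bond, while C5-C1 rises to a double bond and C2-C9 rises to a double bond. O6-S3 rises to a double bond as well, and S3 leaves with both its oxygens as sulfur dioxide. The dimethylamide group stays on C1, an internal carbon of the new diene.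

The step drawn here, read from left to right, is a retro-hetero-Diels-Alder loss of sulfur dioxide from a sultine to a diene.

Now the forecast, from the structures alone. The forecaster reasoned that the carbon-sulfur bond was long, soft and weak. It expected sulfur to gain stability on nearing the geometry of sulfur dioxide. The forecaster thought the dimethylamide group would slightly loosen the carbon-sulfur bond. That bond should therefore stretch the most at the saddle point. The carbon-oxygen bond should stretch less, being stronger and shorter at the outset. The forecaster argued that a weak carbon-sulfur bond and two stable products should make the step facile. The forecaster judged the step to be mildly endothermic. It concluded that the transition state would be neither very early nor very late.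

On to the calculation. The saddle point has a single imaginary frequency of 385i cm-1, and the path runs in one stage.

Start at the sulfur end of the ring, which begins with a C5-S3 distance of 1.85 Å at the reactant end of the path and stands at a C5-S3 distance of 2.29 Å at the transition state. The forecast of 2.50 Å for C5-S3 came out 0.21 Å too long.

The oxygen end has its own pair of distances: a C9-O6 distance of 1.43 Å at the reactant end of the path and a C9-O6 distance of 1.99 Å at the transition state. The forecast of 2.05 Å for C9-O6 came out 0.06 Å too long, which counts as a hit. The guess that the carbon-sulfur bond would stretch the most does not hold: C9-O6 has lengthened more than C5-S3.

Next, bond orders. The bond orders are of Wiberg's kind, in the IAO basis and the charges are IAO charges, at B3LYP-D3(BJ)/def2-SVP. Among the ring carbons, the saddle point has C5-C1 with a bond order of 1.39 at the transition state, C2-C9 with a bond order of 1.43 and C1-C2 with a bond order of 1.38. The link from sulfur to the ring oxygen stands as O6-S3 with a bond order of 1.13. For the two bonds that break, the bond order of C5-S3 at the transition state, 0.41, and that of C9-O6, 0.38, are about the same. C5-S3 has covered 52% of the way to its product bond order at the transition state, and C9-O6 has covered 60% of the way to its product bond order. The two breaking bonds have made 56% of their change in bond order on average. The blind forecast that the transition state would be central holds: the saddle point is central.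

Charges on the leaving fragment, atom by atom: the ring oxygen goes from O6 with a charge of -0.56 e at the reactant end of the path to O6 with a charge of -0.67 e at the transition state, and sulfur goes from S3 with a charge of 1.25 e at the reactant end of the path to S3 with a charge of 1.28 e at the transition state.

Energies come last. The level is ωB97M-V/def2-TZVP//B3LYP-D3(BJ)/def2-SVP in the gas phase and the energies are given in electronic energy, unless something else is named; a barrier is counted from the minimum at the reactant end of the path. The step as a whole comes to a reaction energy of 4.6 kcal/mol in electronic energy between the minima at the two ends of the path at ωB97M-V/def2-TZVP//B3LYP-D3(BJ)/def2-SVP in the gas phase. For the climb, the calculation gives a barrier of 27.3 kcal/mol in electronic energy above the minimum at the reactant end of the path at ωB97M-V/def2-TZVP//B3LYP-D3(BJ)/def2-SVP in the gas phase. The blind forecast of 25.0 kcal/mol for the barrier in electronic energy above the minimum at the reactant end of the path at ωB97M-V/def2-TZVP//B3LYP-D3(BJ)/def2-SVP in the gas phase came out 2.3 kcal/mol too low.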